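`CC[C:5](C)=[C:3]=O.C1[CH:4]=[CH:7]1`

What has to happen to the bonds C5-C7, C3-C4, C5-C3 and C4-C7 in `CC[C:5](C)=[C:3]=O.C1[CH:4]=[CH:7]1>>CC[C@@:5]1(C)[C:3](=O)[C@@H:4]2C[C@H:7]12`, and what does the calculation give for the barrier of this step? The step drawn here, read from left to right, is a [2+2] cycloaddition of a ketene with an alkene to a cyclobutanone. Two bonds have to be made, C5-C7 and C3-C4, and none is broken outright as drawn: C5-C3 drops to a single bond, and C4-C7 drops to a single bond. The ketene `CC[C:5](C)=[C:3]=O` is a chain of three atoms joined by two double bonds: C5, then C3, then an oxygen. C5 is the end carbon of that chain and carries an ethyl group and a methyl group, so it bears no hydrogen. C3 is the central carbon, bonded to C5 and to the oxygen alone. The second molecule, `[CH:7]1=[CH:4]C1`, is cyclopropene, a three-membered ring of C4, C7 and one methylene carbon. C4 and C7 are the two carbons of its double bond, and each bears one hydrogen. The methylene carbon is joined to both of them, and no bond to it changes as drawn. The new bonds link C5 to C7 and C3 to C4, so a four-membered ring closes through C5, C3, C4 and C7. In the product `CC[C@@:5]1(C)[C:3](=O)[C@@H:4]2C[C@@H:7]21` this ring shares C4-C7 with the three-membered ring. C3 is now a ring ketone carbon, C5 a ring carbon bearing the ethyl and methyl groups, and C4 and C7 are the two fusion carbons. The geometries come from B3LYP-D3(BJ)/def2-SVP; the barriers, electronic energies in the gas phase, count from the separated molecules. 20.4 kcal/mol at B3LYP/def2-SVP, 14.3 kcal/mol at B3LYP-D3(BJ)/def2-SVP: this step's barrier moves by -6.1 kcal/mol between the two. Eight of ten of the 86 steps of its class computed alike show a move between -7.0 kcal/mol and -5.3 kcal/mol, with a median of -6.1 kcal/mol: this step lies inside that span. In eight of ten or more of these steps the class's median, added to the barrier at B3LYP/def2-SVP, gave the barrier at B3LYP-D3(BJ)/def2-SVP to within 0.9 kcal/mol: on a next step of the class computed alike allow for that much. For this step too the sum came within the allowance: 14.3 kcal/mol, 0.0 kcal/mol from its barrier at B3LYP-D3(BJ)/def2-SVP.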